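`[CH2:1]=[N+:4]=[N-:6].C[C:2]([N+](=O)[O-])=[CH2:5]`

Start with the drawings. In both reactions `[CH2:1]=[N+:4]=[N-:6]` adds across a carbon-carbon double bond, with C5 as its bare methylene end and C2 as the end that carries a methyl group. In `[CH2:5]=[C:2](C)[N+](=O)[O-]` the second group on C2 is a nitro group, and in `[CH2:5]=[C:2](C)C(C)=O` it is an acetyl group. That group is the one change, and it stands directly on a reacting atom. N6-C2 forms there and C1-C5 forms at the other end, so a ring of five atoms closes.

What should a change at that spot do? The forecaster reasoned that the barrier would depend on how well the alkene accepts electron density. The forecaster expected the nitro group to be the considerably stronger acceptor, with two oxygens to spread negative charge from C2. It reasoned that the methyl group would not discriminate between the members. The forecaster expected the nitro member to have the lower barrier by a clear margin.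

Barriers are counted from the separated molecules; unless something else is named they are given in electronic energy, in the gas phase, at ωB97M-V/def2-TZVP//B3LYP-D3(BJ)/def2-SVP. The blind forecast that the nitro member would have the lower barrier holds: the barrier in electronic energy above the separated molecules at ωB97M-V/def2-TZVP//B3LYP-D3(BJ)/def2-SVP in the gas phase for the acetyl member, 11.1 kcal/mol, is higher than that for the nitro member, 9.4 kcal/mol. The barrier in electronic energy above the separated molecules at ωB97M-V/def2-TZVP//B3LYP-D3(BJ)/def2-SVP in the gas phase of the acetyl member lies 1.7 kcal/mol above that of the nitro member. As for the size of that gap, the blind forecast of 2.5 kcal/mol for the gap by which the nitro member would lie below the other, both barriers taken in electronic energy above the separated molecules at ωB97M-V/def2-TZVP//B3LYP-D3(BJ)/def2-SVP in the gas phase, came out 0.8 kcal/mol too large, which counts as a hit.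

What has to be known next is what each transition state looks like. The charges are IAO charges and the bond orders are of Wiberg's kind, in the IAO basis, at B3LYP-D3(BJ)/def2-SVP. The changed group stands on C2. The bonds to ask about are N6-C2 and then C1-C5. At the transition state of the nitro member, N6-C2 is less advanced than C1-C5. Do the two members part ways on these bonds? The two members are about the same in the share of its change in bond order that C1-C5 has made, the share of its change in bond order that N6-C2 has made, the charge on C1 and the charge on C5, all at the transition state. And where on the path do the transition states stand? The transition state is early in both members.

That leaves the atom carrying the group. In the computed structures, the charge on C2 at the transition state of the nitro member, 0.00 e, is more positive than that at the transition state of the acetyl member, -0.08 e. Across the forming bond stands N6, with a charge of -0.06 e on N6 at the transition state of the nitro member, beside a charge of -0.08 e on N6 at the transition state of the acetyl member.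

Where does the step end? In the calculation, the reaction energy in electronic energy between the separate, relaxed molecules of the two sides at ωB97M-V/def2-TZVP//B3LYP-D3(BJ)/def2-SVP in the gas phase for the nitro member, -39.2 kcal/mol, is lower than that for the acetyl member, -37.9 kcal/mol. How far do the two barriers hang on the method of calculation? The barrier in electronic energy above the separated molecules at B3LYP-D3(BJ)/def2-SVP in the gas phase for the acetyl member, 7.1 kcal/mol, is higher than that for the nitro member, 5.6 kcal/mol.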